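`C[Si](C)(C)[C@H:5]1[CH2:6][CH:1]=[N:9]1`

The question is how high the barrier of this step stands and how far that number differs from level to level of theory on one set of geometries.

The reactant has a ring of four atoms: C1, C5, C6 and N9. A trimethylsilyl group sits on C5, which also carries one hydrogen and is bonded to N9 and to C6. C6 is a methylene group, and its other neighbour, C1, carries one hydrogen and is double-bonded to N9. The step as drawn is `C[Si](C)(C)[C@H:5]1[CH2:6][CH:1]=[N:9]1>>C[Si](C)(C)/[CH:5]=[N:9]\[CH:1]=[CH2:6]`. As drawn, from left to right, this step is a four-electron ring opening of a 1-azetine. Reading the two sides against each other, C6-C5 breaks, C6-C1 rises to a double bond, N9-C5 rises to a double bond, and C1-N9 drops to a single bond. The product is an open chain with C5, N9, C1 and C6 in a row, and the silyl group stands on C5 on both sides.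

The saddle point and the minima on both sides were optimised at B3LYP-D3(BJ)/def2-SVP; B3LYP/def2-SVP and PBE0-D3(BJ)/def2-SVP are single points on those geometries. Two questions stay open. What does each of these other levels do to the barrier? And what barrier and what reaction energy does each level give? What follows is electronic energy at B3LYP-D3(BJ)/def2-SVP in the gas phase wherever nothing else is named, with each barrier counted from the reactant at its lowest located minimum.

Start with the pair of levels that shares one functional. At B3LYP-D3(BJ)/def2-SVP, in electronic energy, the D3(BJ) dispersion term lowers the barrier, counted from the reactant at its lowest located minimum, by 1.1 kcal/mol. Next comes the second functional, on the same basis set. In electronic energy in the gas phase, the change from B3LYP-D3(BJ)/def2-SVP to PBE0-D3(BJ)/def2-SVP//B3LYP-D3(BJ)/def2-SVP raises the barrier, counted from the reactant at its lowest located minimum, by 3.3 kcal/mol. Now the barriers themselves, starting from the geometry's own level. On the geometries optimised at B3LYP-D3(BJ)/def2-SVP, the saddle point's and those of the minima on both sides, the barrier in electronic energy above the reactant at its lowest located minimum in the gas phase comes to 30.7 kcal/mol at B3LYP-D3(BJ)/def2-SVP, 31.8 kcal/mol at B3LYP/def2-SVP and 34.0 kcal/mol at PBE0-D3(BJ)/def2-SVP.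

What remains is the energy of the open chain relative to the ring. For the step as drawn, the calculation gives a -5.0 kcal/mol reaction energy in electronic energy between the separate, relaxed molecules of the two sides at B3LYP-D3(BJ)/def2-SVP in the gas phase. Beside it stands a -5.5 kcal/mol reaction energy in electronic energy between the separate, relaxed molecules of the two sides at B3LYP/def2-SVP//B3LYP-D3(BJ)/def2-SVP in the gas phase. The third value is a 0.8 kcal/mol reaction energy in electronic energy between the separate, relaxed molecules of the two sides at PBE0-D3(BJ)/def2-SVP//B3LYP-D3(BJ)/def2-SVP in the gas phase.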